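At what point of its path does the saddle point of `COC(=O)[C:8]1=[CH:7][C@H:1]2[C@@H](SC)C[C@@H:9]1[O:6][C:3]2=O>>COC(=O)[C:8]1=[CH:9]C[C@H](SC)[CH:1]=[CH:7]1.O=[C:3]=[O:6]` lie, and where does that point stand among the steps of its class? Two bonds have to be broken, C1-C3 and C9-O6, and the drawn reaction makes no bond between atoms that were apart. These two cuts free the bridge of C3 and O6 from the rest of the skeleton: that bridge leaves as carbon dioxide, `O=C=O`, and the six-membered carbon ring remains as `COC(=O)C1=CC[C@H](SC)C=C1`.

As drawn, from left to right, this step is a retro-Diels-Alder loss of carbon dioxide from the bicyclic adduct of a 2-pyrone and an alkene.

In the reactant `COC(=O)[C:8]1=[CH:7][C@@H:1]2[C:3](=O)[O:6][C@H:9]1C[C@@H]2SC`, C1 and C9 are the two bridgehead atoms, and three bridges run between them. One bridge is C7 and C8, joined by a double bond. Another is the lactone link: C3 carries a carbonyl oxygen and is bonded to C1, and O6 is bonded to C3 and to C9. The third bridge is a pair of unlabelled carbons, a methine carbon bonded to C1 and a methylene carbon bonded to C9.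

The substituents stand close to the reacting atoms. C1 and C9 each carry one hydrogen, and so does C7. C8 carries the methyl ester group and no hydrogen, and it is bonded to C9. The methylthio group sits on the methine carbon, next to C1. C9 therefore has the ester-bearing carbon as a neighbour, and C1 has the sulfur-bearing carbon. The reactant has three stereocentres as drawn, at C1, at C9 and at the sulfur-bearing carbon, and the product keeps the last of these as its one stereocentre.

Three carbon-carbon bonds of the ring and one bond of the bridge change their drawn order. C1-C7 rises to a double bond. C8-C9 rises to a double bond. C7-C8 drops to a single bond. O6-C3 rises to a double bond. In the product ring the two double bonds are therefore joined through C7-C8, with the ester group on C8 and a methylene carbon on C9. The two bonds to watch along the path are C1-C3 and C9-O6.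

Energies are electronic, at B3LYP-D3(BJ)/def2-SVP in the gas phase, counted from the minimum at the reactant end of the path; how far a bond has come means the share made of its change in Wiberg bond order between the path's two ends.

This step's barrier is 29.5 kcal/mol and its reaction energy -11.4 kcal/mol.

The saddle point has C1-C3 at 1.81 Å (bond order 0.56) and C9-O6 at 2.12 Å (bond order 0.29).

At the saddle point the two breaking bonds have come 53% of their way on the mean; its class, 246 steps computed alike, has a median of 54%, with eight of ten from 53% to 55%: this step lies at the lower edge of that span, within a point of its end.

Up to a reaction energy of -9.5 kcal/mol, their median, these steps make up the more downhill half, with saddle points at a median of 54%; the other half at 54%: within a point of each other: in this class the two halves do not part; this step is of the more downhill half.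

Three classes computed alike, in the order of their median reaction energies, each with that median and with the median of how far the bonds have come at its saddle points: a 1,3-dipolar cycloaddition of an azomethine imine to an alkyne, 58 steps: -58.4 kcal/mol, 24%; this step's class, 246 steps: -9.5 kcal/mol, 54%; a 1,2-shift of silicon from carbon to oxygen in an acylsilane, 56 steps: +31.7 kcal/mol, 53%.

In 0 of every 100 steps of this step's class the bond that stands in C1-C3's place is further along at the saddle point than the one in C9-O6's, in 100 the other way round; in 0 the two are level or no call can be made; in this step C9-O6 is the further along.

In this step's class the bonds have come within one point of the class's median in eight of ten or more of the steps: so much to allow for on a next step of the class.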